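Student: How high is the barrier of this step, and how much does that number depend on the level of theory?

Tutor: Let's start with the ring of six reacting atoms at the saddle point, which you can trace in the reaction `C[C:1](=[CH2:3])[C:2](F)=[CH2:4].COCC[CH:7]=[O:5]>>COCC[C@@H:7]1[CH2:3][C:1](C)=[C:2](F)[CH2:4][O:5]1`. Walk around it: C3, C1, C2, C4, O5, C7, and back to C3. The step drawn here, read from left to right, is a hetero-Diels-Alder reaction of a diene with a heterodienophile. In the first partner, C1 carries the methyl group, C2 carries the fluorine, and C3 and C4 are the two methylene ends. In the second partner, C7 is the aldehyde carbon, double-bonded to O5 and attached to the methoxyethyl chain.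

Comparing the two sides of the drawing, two bonds form: C3-C7 and C4-O5. C1-C2 rises to a double bond, C3-C1 and C2-C4 drop to single bonds, and C7-O5 drops to a single bond. The transition state is exo.

The saddle point and the minima on both sides were optimised at B3LYP-D3(BJ)/def2-SVP, and each other level is a single point on those geometries. That leaves two open questions. What barrier does each level give? And how far does each one stand from the geometry's own level?

What follows is electronic energy at B3LYP-D3(BJ)/def2-SVP in the gas phase, with each barrier counted from the separated molecules, wherever nothing else is named. The geometry's own level gives the step a barrier of 25.1 kcal/mol in electronic energy above the separated molecules at B3LYP-D3(BJ)/def2-SVP in the gas phase. The first single point brings a barrier of 23.9 kcal/mol in electronic energy above the separated molecules at B3LYP-D3(BJ)/6-31G(d)//B3LYP-D3(BJ)/def2-SVP in the gas phase. The second yields a barrier of 28.1 kcal/mol in electronic energy above the separated molecules at B3LYP-D3(BJ)/def2-TZVP//B3LYP-D3(BJ)/def2-SVP in the gas phase. The third returns a barrier of 27.8 kcal/mol in electronic energy above the separated molecules at M06-2X/6-31G(d)//B3LYP-D3(BJ)/def2-SVP in the gas phase.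

Now take the two ends of the step, in the same order of levels. The geometry's own level gives a -26.4 kcal/mol reaction energy in electronic energy between the separate, relaxed molecules of the two sides at B3LYP-D3(BJ)/def2-SVP in the gas phase. The first single point brings a -26.3 kcal/mol reaction energy in electronic energy between the separate, relaxed molecules of the two sides at B3LYP-D3(BJ)/6-31G(d)//B3LYP-D3(BJ)/def2-SVP in the gas phase. The second yields a -19.3 kcal/mol reaction energy in electronic energy between the separate, relaxed molecules of the two sides at B3LYP-D3(BJ)/def2-TZVP//B3LYP-D3(BJ)/def2-SVP in the gas phase. The third returns a -32.0 kcal/mol reaction energy in electronic energy between the separate, relaxed molecules of the two sides at M06-2X/6-31G(d)//B3LYP-D3(BJ)/def2-SVP in the gas phase.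

That brings us back to your second point, the shift of each barrier, and we can keep the same order. For the first single point, set against B3LYP-D3(BJ)/def2-SVP, B3LYP-D3(BJ)/6-31G(d)//B3LYP-D3(BJ)/def2-SVP lowers the barrier, counted from the separated molecules, by 1.2 kcal/mol; both barriers are in electronic energy in the gas phase. For the second, set against B3LYP-D3(BJ)/def2-SVP, B3LYP-D3(BJ)/def2-TZVP//B3LYP-D3(BJ)/def2-SVP raises the barrier, counted from the separated molecules, by 3.0 kcal/mol; both barriers are in electronic energy in the gas phase. For the third, set against B3LYP-D3(BJ)/def2-SVP, M06-2X/6-31G(d)//B3LYP-D3(BJ)/def2-SVP raises the barrier, counted from the separated molecules, by 2.7 kcal/mol; both barriers are in electronic energy in the gas phase.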